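`[CH:7]#[N+:6][NH-:2].C1CC([CH:4]=[CH2:5])C1`

Two bonds have to be made, C7-C5 and N2-C4, and none has to be broken outright. The partners are the three-atom unit `[CH:7]#[N+:6][NH-:2]`, in which C7 is drawn with a triple bond to the positively charged N6 and N6 is bonded to the negatively charged N2, and the alkene `C1CC([CH:4]=[CH2:5])C1`, in which C4 carries a cyclobutyl ring and C5 is the terminal methylene end. In the product `C1CC([C@@H:4]2[NH:2][N:6]=[CH:7][CH2:5]2)C1` the atoms N2, N6, C7, C5 and C4 make up a five-membered ring. C4 has become a stereocentre that bears the cyclobutyl group and is bonded to N2. The cyclobutyl ring itself is the same on both sides of the equation.

Reading the drawings bond by bond fixes what else has to happen. The triple bond C7-N6 drops to a double bond. The double bond C5-C4 drops to a single bond. The formal charges on N6 and N2 are gone in the product, and N2 keeps its hydrogen. The reacting atoms at the saddle point form a ring of five atoms, so each end of the three-atom unit faces one alkene carbon: C7 faces C5, and N2 faces C4.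

The drawings leave several things open. Does the path pass through an intermediate, or does it run through a single saddle point? Where along the bond changes does the energy reach its top, and how high is that top? How long are the two new bonds, and what are their bond orders, at given places on the way?

Two conventions are needed for the answers. For the energies, the level is B3LYP-D3(BJ)/def2-SVP in the gas phase and the energies are given in electronic energy, unless something else is named; a barrier is counted from the complex of the two partners. For the bonding, bond orders are Wiberg bond orders in the IAO basis and charges are IAO charges. On the shape of the profile, the path runs in one stage.

The place to begin looking is the climb, with attention on the two gaps that must close, one at the carbon end and one at the nitrogen end of the three-atom unit. In the calculation, 24% into the stretch of the path in which the bonds change, the electronic energy at B3LYP-D3(BJ)/def2-SVP in the gas phase stands at 9.3 kcal/mol above the complex of the two partners; C7-C5 is 2.40 Å long (bond order 0.18), N2-C4 is 2.56 Å long (0.14).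

The next thing to locate is the top of the profile. On the computed path, the transition state comes at 32% of the stretch of the path in which the bonds change, and judged by how far the bond changes have come, the transition state is early. The top itself stands as a barrier of 9.9 kcal/mol in electronic energy above the complex of the two partners at B3LYP-D3(BJ)/def2-SVP in the gas phase. A single-point energy on the same geometries yields a barrier of 11.9 kcal/mol in electronic energy above the complex of the two partners at ωB97M-V/def2-TZVP//B3LYP-D3(BJ)/def2-SVP in the gas phase.

How do the two new bonds progress relative to each other? For the carbon-carbon contact, C7-C5 is half changed at 46% of the stretch of the path in which the bonds change. For the nitrogen-carbon contact, N2-C4 is half changed at 56% of that stretch.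

What remains is the product side of the saddle point, where the same two distances and the energy relative to the complex are again the quantities to read. There the computed path has the following state: 74% into the stretch of the path in which the bonds change, the electronic energy at B3LYP-D3(BJ)/def2-SVP in the gas phase stands at 18.5 kcal/mol below the complex of the two partners; C7-C5 is 1.68 Å long (bond order 0.89), N2-C4 is 2.09 Å long (0.67).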